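Notes to self on this step, starting from the drawing. In `C[N-:9][N+:2]#[C:7]c1ccccc1` a methyl group sits on N9, which carries the formal negative charge. Its neighbour N2 carries the formal positive charge and is triply bonded to C7, and C7 bears the phenyl ring. In `COC[C:4]#[CH:5]` the methoxymethyl group sits on C4, while C5 is the terminal alkyne carbon and carries only its hydrogen. The whole step as drawn is `C[N-:9][N+:2]#[C:7]c1ccccc1.COC[C:4]#[CH:5]>>COC[c:4]1[c:7](-c2ccccc2)[n:2][n:9](C)[cH:5]1`.

As drawn, from left to right, this step is a 1,3-dipolar cycloaddition of a nitrile imine to an alkyne.

Two bonds form. C7-C4 joins the phenyl-bearing carbon to the carbon with the methoxymethyl group, and N9-C5 joins the methylated nitrogen to the terminal carbon. The drawn product holds C4, C7, N2, N9 and C5 in one ring of five atoms, with its phenyl, methyl and methoxymethyl groups on the ring. At the saddle point, the reacting atoms form a ring of five atoms.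

The saddle point and the minima on both sides were optimised at B3LYP-D3(BJ)/def2-SVP in the gas phase. Every other level here is a single point on those optimised structures. What I want to pin down: how high is the barrier at each level, what does each give for the whole step, and how far apart do the numbers lie?

For the convention, barriers are counted from the complex of the two partners; unless something else is named they are given in electronic energy, in the gas phase, at B3LYP-D3(BJ)/def2-SVP. The optimisation level itself yields a barrier of 7.4 kcal/mol above the complex of the two partners, in electronic energy at B3LYP-D3(BJ)/def2-SVP in the gas phase. Taking the single points one functional at a time, the saddle point and its complex come out with a barrier of 9.4 kcal/mol above the complex of the two partners, in electronic energy at M06-2X/6-31G(d)//B3LYP-D3(BJ)/def2-SVP in the gas phase. The remaining single point gives a barrier of 7.5 kcal/mol above the complex of the two partners, in electronic energy at PBE0-D3(BJ)/def2-TZVP//B3LYP-D3(BJ)/def2-SVP in the gas phase.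

Now the other end of the path, where the drawn ring stands. The optimisation level yields a reaction energy of -107.6 kcal/mol between the minima at the two ends of the path, in electronic energy at B3LYP-D3(BJ)/def2-SVP in the gas phase. The next single point gives a reaction energy of -113.4 kcal/mol between the minima at the two ends of the path, in electronic energy at M06-2X/6-31G(d)//B3LYP-D3(BJ)/def2-SVP in the gas phase. The last one gives a reaction energy of -112.4 kcal/mol between the minima at the two ends of the path, in electronic energy at PBE0-D3(BJ)/def2-TZVP//B3LYP-D3(BJ)/def2-SVP in the gas phase.

Back to the barrier, for the shifts against the optimisation level, in the same order. From B3LYP-D3(BJ)/def2-SVP to M06-2X/6-31G(d)//B3LYP-D3(BJ)/def2-SVP the barrier, counted from the complex of the two partners, rises by 2.0 kcal/mol; both barriers are in electronic energy in the gas phase. For the remaining single point, from B3LYP-D3(BJ)/def2-SVP to PBE0-D3(BJ)/def2-TZVP//B3LYP-D3(BJ)/def2-SVP the barrier, counted from the complex of the two partners, moves by 0.1 kcal/mol, which counts as about the same; both barriers are in electronic energy in the gas phase.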